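Look at the drawing first, and read off what sits where: `C[N+:6](=[CH2:8])[N-:3]C(=O)C(F)(F)F.Fc1cccc([C:9]#[CH:4])c1>>C[N:6]1[CH2:8][C:9](c2cccc(F)c2)=[CH:4][N:3]1C(=O)C(F)(F)F`. In the first partner, `[CH2:8]=[N+:6](C)[N-:3]C(=O)C(F)(F)F`, N3 carries the formal negative charge and N6 the formal positive one. N6 bears a methyl group and the methylene carbon C8. N3 bears an acyl group, and a trifluoromethyl group stands on its carbonyl carbon. What does the second partner, `[CH:4]#[C:9]c1cccc(F)c1`, bring? It brings the terminal carbon C4 and the carbon C9, which bears the aryl ring with its fluorine. C8-C9 forms and N3-C4 forms. The product is `CN1CC(c2cccc(F)c2)=CN1C(=O)C(F)(F)F`, with a five-membered ring.

What is changed? The other member starts from `[CH2:8]=[N+:6](C)[N-:3]C(=O)OC`, with a methoxy group in place of the trifluoromethyl group. The change sits on the carbonyl carbon, next to N3 and one atom away from the reacting centre.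

What would you guess from the structures alone? The forecaster reasoned that the alkyne was close to neutral and that the nucleophilic end of the dipole would decide matters. It expected the methoxy group to donate into the carbonyl and leave N3 richer in electrons. The trifluoromethyl group should do the opposite and pull the charge of N3 into the acyl fragment. The occupied orbital of the dipole would then lie lower. A dipole stabilized that way would also have to pay more on the road to the transition state. The forecaster concluded that the methoxy member would have the lower barrier, and it guessed a figure for the gap.

Now the energies: energies are given in electronic energy at ωB97M-V/def2-TZVP//B3LYP-D3(BJ)/def2-SVP in the gas phase and a barrier is counted from the separated molecules, unless something else is named. The blind forecast that the methoxy member would have the lower barrier holds: the barrier in electronic energy above the separated molecules at ωB97M-V/def2-TZVP//B3LYP-D3(BJ)/def2-SVP in the gas phase for the methoxy member, 8.8 kcal/mol, is lower than that for the trifluoromethyl member, 11.1 kcal/mol. On the size of the gap, the blind forecast of 2.0 kcal/mol for the gap by which the methoxy member would lie below the other, both barriers taken in electronic energy above the separated molecules at ωB97M-V/def2-TZVP//B3LYP-D3(BJ)/def2-SVP in the gas phase, came out 0.3 kcal/mol too small, which counts as a hit. In the calculation, the barrier in electronic energy above the separated molecules at ωB97M-V/def2-TZVP//B3LYP-D3(BJ)/def2-SVP in the gas phase of the trifluoromethyl member lies 2.3 kcal/mol above that of the methoxy member.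

Now look at each transition state. The varied group sits on the acyl group of N3. The bond to ask about next is N3-C4. N3-C4 at the transition state of the trifluoromethyl member, 2.26 Å, is longer than that bond at the transition state of the methoxy member, 2.19 Å. And at the other end, C8-C9? C8-C9 at the transition state of the methoxy member, 2.27 Å, is longer than that bond at the transition state of the trifluoromethyl member, 2.17 Å.

One definition now: by bond order is meant the Wiberg bond order in the IAO basis, at B3LYP-D3(BJ)/def2-SVP. How far have the forming bonds come? The mean share of their change in bond order that the two forming bonds have made at the transition state of the methoxy member, 28%, and that at the transition state of the trifluoromethyl member, 29%, are about the same. Along the path, the transition state is early in both members. And how evenly do they change? The synchronicity at the transition state of the trifluoromethyl member, 0.84, is smaller than that at the transition state of the methoxy member, 0.96. C8-C9 and N3-C4 are about equally far along at the transition state of the methoxy member.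

Where does the step end? The reaction energy in electronic energy between the separate, relaxed molecules of the two sides at ωB97M-V/def2-TZVP//B3LYP-D3(BJ)/def2-SVP in the gas phase for the trifluoromethyl member, -58.8 kcal/mol, is higher than that for the methoxy member, -63.9 kcal/mol. What about the level used for the geometries? The barrier in electronic energy above the separated molecules at B3LYP-D3(BJ)/def2-SVP in the gas phase for the trifluoromethyl member, 7.1 kcal/mol, is higher than that for the methoxy member, 5.4 kcal/mol.

Does the barrier go along with the N3-C4 distance at the transition state in this pair? In this pair the lower barrier in electronic energy above the separated molecules at ωB97M-V/def2-TZVP//B3LYP-D3(BJ)/def2-SVP in the gas phase goes with the shorter N3-C4 distance at the transition state.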